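`N[C:4](O)=[O:8].C[CH2:9][OH:3]`

The carbonyl carbon C4 of carbamic acid carries an amino group and a hydroxyl group beside its double bond to O8, and C9 of ethanol carries a methyl group, two hydrogens, one of them H9, and the oxygen O3, which bears H3: `N[C:4](O)=[O:8].C[CH2:9][OH:3]>>N[CH:4](O)[OH:8].C[CH:9]=[O:3]`. A class here gathers steps in which the same bonds change; in this step a carbon-hydrogen bond forms, a hydrogen-oxygen bond forms, a carbon-hydrogen bond breaks, a hydrogen-oxygen bond breaks, a carbon-oxygen single bond becomes a double bond and a carbon-oxygen double bond becomes a single bond; its fellow members are steps that start from two molecules, from a public data set, recomputed here. For the class it counts which bonds change and which of them share an atom, nothing else in the molecules; no member has more than 9 non-hydrogen atoms. Ethanol gives up two hydrogens that sit on the neighbouring atoms C9 and O3, and carbamic acid takes them up on the neighbouring atoms C4 and O8. H9 passes from carbon to carbon: C9-H9 breaks and C4-H9 forms. H3 passes from oxygen to oxygen: H3-O3 breaks and O8-H3 forms. In the ethanol partner, C9-O3 rises to a double bond; in the carbamic acid partner, C4-O8 drops to a single bond. At the saddle point the reacting atoms form a ring of six atoms: C4, H9, C9, O3, H3 and O8. The products are acetaldehyde, in which C9 now bears the methyl group, one hydrogen and a double bond to O3, and aminomethanediol, in which C4 now bears the former H9 and O8 now bears the former H3 as a new hydroxyl group. The geometries come from B3LYP-D3(BJ)/def2-SVP; the barriers, electronic energies in the gas phase, count from the separated molecules. +0.7 kcal/mol: by so much this step's barrier moves from M06-2X/def2-TZVP, 51.8 kcal/mol, to ωB97M-V/def2-TZVP, 52.5 kcal/mol. Eight of ten of the 30 steps of its class computed alike show a move between +0.3 kcal/mol and +1.7 kcal/mol, with a median of +1.1 kcal/mol: this step lies inside that span. The barrier at M06-2X/def2-TZVP with the class's median added came within 0.8 kcal/mol of the barrier at ωB97M-V/def2-TZVP in eight of ten or more of these steps: allow for as much on a next step of the class. This step's own barriers, 51.8 kcal/mol at M06-2X/def2-TZVP and 52.5 kcal/mol at ωB97M-V/def2-TZVP, differ by 0.7 kcal/mol; once the median is added the distance is 0.4 kcal/mol (the sum: 52.9 kcal/mol): within the allowance. This step is one of the 30 steps counted.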